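How far apart do the endo and the exo path stand when these two molecules meet? I start with the molecules. One is furan, `o1[cH:9][cH:3][cH:7][cH:5]1`: a five-membered ring in which the oxygen is flanked by C9 and C5, with C3 and C7 completing the ring. C9 and C5 are alike as drawn, so the labels only tell me which end takes the sulfur. The other is a thioketone, `C[C:6](c1ccc(OC(F)(F)F)cc1)=[S:1]`. Its C6 is double-bonded to S1 and carries a methyl group and a benzene ring, and that ring holds a trifluoromethoxy group opposite the point where it joins C6.

Now the reaction as drawn: `o1[cH:9][cH:3][cH:7][cH:5]1.C[C:6](c1ccc(OC(F)(F)F)cc1)=[S:1]>>C[C@:6]1(c2ccc(OC(F)(F)F)cc2)[C@@H:9]2O[C@@H:5]([CH:7]=[CH:3]2)[S:1]1`. I go through it atom by atom. C9-C6 forms. C5-S1 forms. That makes two new bonds. C6-S1 drops to a single bond. C9-C3 and C7-C5 drop to single bonds, and C3-C7 rises to a double bond. C6 now holds four groups: the methyl group, the benzene ring, C9 and S1. The product has a six-membered ring of C9, C6, S1, C5, C7 and C3, and the oxygen links C9 and C5.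

Here is the fork. Both paths make the same two bonds, so the bonds cannot tell them apart. They go by name instead. The endo path leads to `C[C@@:6]1(c2ccc(OC(F)(F)F)cc2)[S:1][C@@H:5]2[CH:7]=[CH:3][C@H:9]1O2`. The exo path leads to `C[C@@:6]1(c2ccc(OC(F)(F)F)cc2)[S:1][C@H:5]2[CH:7]=[CH:3][C@@H:9]1O2`. I compare the two strings: the mark at C6 stays put, and the marks at C9 and C5 are swapped. At the transition state of each path, the reacting atoms form a ring of six atoms. Three things are open. Which new bond has come further on each path? Where on each path does the transition state stand? How high is each barrier?

I settle my terms before I follow a path: by bond order is meant the Wiberg bond order in the IAO basis, by charge the IAO charge, at B3LYP-D3(BJ)/def2-SVP. I take the endo path now, and I watch C9-C6 and C5-S1. Which of the two has come further? At the endo transition state, C5-S1 and C9-C6 are about equally far along. I turn to the exo path and watch the same pair. At the exo transition state, C9-C6 and C5-S1 are about equally far along. And the place of the saddle point along each path? The transition state is central in both paths.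

I have both saddle points placed, and I need their heights. Here the level is ωB97M-V/def2-TZVP//B3LYP-D3(BJ)/def2-SVP in the gas phase, energies are told in electronic energy and a barrier is measured from the separated molecules, save where something else is named. I take the two paths in one breath: the barrier in electronic energy above the separated molecules at ωB97M-V/def2-TZVP//B3LYP-D3(BJ)/def2-SVP in the gas phase on the exo path, 12.9 kcal/mol, and that on the endo path, 12.9 kcal/mol, are about the same. I want the gap as a single figure. The barrier in electronic energy above the separated molecules at ωB97M-V/def2-TZVP//B3LYP-D3(BJ)/def2-SVP in the gas phase of the endo path and that of the exo path lie 0.0 kcal/mol apart, which counts as about the same. My opening question ends here: the exo path and the endo path lie too close to name a winner.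

What sets the two transition states apart? I line them up atom by atom. The two paths are about the same in the mean share of their change in bond order that the two forming bonds have made, the charge on C9, the charge on C5, the charge on C6, the charge on S1 and the synchronicity, all at the transition state. Next I look at the ends of the two paths, the two products. The endo path has a reaction energy on the endo path of -8.9 kcal/mol in electronic energy between the separate, relaxed molecules of the two sides at ωB97M-V/def2-TZVP//B3LYP-D3(BJ)/def2-SVP in the gas phase. The exo path has a reaction energy on the exo path of -8.1 kcal/mol in electronic energy between the separate, relaxed molecules of the two sides at ωB97M-V/def2-TZVP//B3LYP-D3(BJ)/def2-SVP in the gas phase. I set the pair side by side. The reaction energy in electronic energy between the separate, relaxed molecules of the two sides at ωB97M-V/def2-TZVP//B3LYP-D3(BJ)/def2-SVP in the gas phase on the exo path, -8.1 kcal/mol, and that on the endo path, -8.9 kcal/mol, are about the same. I finish with one more look at the two saddle points. The barrier in electronic energy above the separated molecules at B3LYP-D3(BJ)/def2-SVP in the gas phase on the exo path, 10.5 kcal/mol, and that on the endo path, 10.4 kcal/mol, are about the same.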